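Study note on one forecast. What the forecaster could see: the structures, the bonds that change, the level and the medium. What it could not see: any number of the calculation.

Here is the step, written out for later me: `C/[N+:6]([CH2-:9])=[CH:4]/c1ccc(F)cc1.C[CH:2]=[CH2:3]>>C[N:6]1[CH2:9][C@H:2](C)[CH2:3][C@@H:4]1c1ccc(F)cc1`.

As drawn, from left to right, this step is a 1,3-dipolar cycloaddition of an azomethine ylide to an alkene.

Partner A is `[CH2-:9]/[N+:6](C)=[CH:4]\c1ccc(F)cc1`, which bears C4, N6 and C9, and partner B is `[CH2:3]=[CH:2]C`, which bears C2 and C3.

Reading the drawing, N6 carries a formal plus charge and a methyl group, while C9 carries a formal minus charge and is a bare methylene end. C4 bears the fluorophenyl group. On the alkene, C2 bears the methyl group and C3 is the bare end. Two bonds form, C4-C3 and C9-C2, and a five-membered ring closes with N6, C9, C2, C3 and C4 in it. C4-N6 drops to a single bond, and C3-C2 drops to a single bond.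

The forecaster reasoned that partner A carried no electron-withdrawing group and so had a high-lying filled frontier orbital. It reasoned that partner B was an unactivated alkene and that the frontier-orbital match was poor. The forecaster expected the lost translational and rotational entropy of association to add to the electronic barrier. Turning to the lengths, it expected C4-C3 to be the more advanced of the two bonds because C9 should meet resistance on approaching the substituted carbon C2 and because it took C2 for the less electrophilic end of partner B, probably mistakenly, since the methyl donor tends to make C2 the more electrophilic end. The forecaster judged that this difference would stay modest. It expected each bond to be well beyond a single bond and well short of a nonbonded contact. The forecaster concluded that the transition state would be central.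

Now the calculation, energies to begin with. For the record, unless something else is named, an energy here is a free energy (low modes after Grimme, 1 M) at ωB97M-V/def2-TZVP on geometries from B3LYP-D3(BJ)/def2-SVP in the gas phase and a barrier is counted from the complex of the two partners. As for the route, the path runs in one stage. The climb comes out as a barrier of 9.5 kcal/mol at ωB97M-V/def2-TZVP//B3LYP-D3(BJ)/def2-SVP in the gas phase, in free energy (low modes after Grimme, 1 M), above the complex of the two partners. The blind forecast of 19.0 kcal/mol for the barrier in free energy (low modes after Grimme, 1 M) above the complex of the two partners at ωB97M-V/def2-TZVP//B3LYP-D3(BJ)/def2-SVP in the gas phase turned out 9.5 kcal/mol too high.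

What goes into that climb? On the frontier orbitals, the gap from the HOMO of partner A to the LUMO of partner B at B3LYP-D3(BJ)/def2-SVP, 4.8 eV, is smaller than the gap from the HOMO of partner B to the LUMO of partner A at B3LYP-D3(BJ)/def2-SVP, 6.0 eV. Getting partner A into its saddle-point shape comes with an electronic distortion energy of partner A of 9.0 kcal/mol at B3LYP-D3(BJ)/def2-SVP in the gas phase. Partner B comes with an electronic distortion energy of partner B of 5.4 kcal/mol at B3LYP-D3(BJ)/def2-SVP in the gas phase. Set against these stands an electronic interaction energy of -14.4 kcal/mol between the two distorted partners at the transition state at B3LYP-D3(BJ)/def2-SVP in the gas phase. A note on the terms: the charges are IAO charges and the bond orders are of Wiberg's kind, in the IAO basis, at B3LYP-D3(BJ)/def2-SVP. Across the pair, partner A has given up 0.10 e of charge at the transition state, and partner B has taken up 0.10 e of charge at the transition state.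

Next, the geometry of the saddle point. The optimised structure has C4-C3 at 2.47 Å at the transition state. The forecast of 2.20 Å for C4-C3 turned out 0.27 Å too short. The other new bond stands at C9-C2 at 2.38 Å. The forecast of 2.32 Å for C9-C2 turned out 0.06 Å too short, which counts as a hit. The guess that C4-C3 would be the more advanced bond does not hold on these lengths: C9-C2 is the shorter of the two. For comparison, the closed ring carries C4-C3 at 1.55 Å at the product end of the path and C9-C2 at 1.56 Å.

That leaves the question of how far along the saddle point sits. The new bonds show C4-C3 with a bond order of 0.25 at the transition state and C9-C2 with a bond order of 0.29. Around them the calculation has C4-N6 with a bond order of 1.27, C3-C2 with a bond order of 1.64 and C9-N6 with a bond order of 1.31. Measured against the whole change, C4-C3 stands at 25% of its change in bond order, and C9-C2 stands at 28% of its change in bond order. On average the two forming bonds stand at 26% of their change in bond order. The blind forecast that the transition state would be central does not hold: this is an early transition state.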